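We start with the groups on the reacting atoms in `CC[C:6]#[N+:3][CH2-:1].C=CC[CH:7]=[CH2:9]>>C=CC[C@@H:7]1[CH2:1][N:3]=[C:6](CC)[CH2:9]1`. C1 is a bare methylene that carries the formal negative charge, and it sits on N3, which carries the formal positive charge. C6, the other neighbour of N3, bears an ethyl group. On the alkene side, C9 is a terminal methylene with nothing on it but its two hydrogens, while C7 bears one hydrogen and a three-carbon chain that ends in a second double bond. That second double bond stands as drawn on both sides of the arrow. Two bonds form, C6-C9 and C1-C7, while C9-C7 drops to a single bond and N3-C6 drops from a triple to a double bond. The product as drawn holds a five-membered ring with one nitrogen in it, and the three-carbon chain hangs on a ring carbon. The step drawn here, read from left to right, is a 1,3-dipolar cycloaddition of a nitrile ylide to an alkene.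

The saddle point of this step and the minima on both sides were optimised at B3LYP-D3(BJ)/def2-SVP, and every other level is a single point on those geometries. Three questions stand on the board. How high is this saddle point at each level? How much energy lies between the two sides of the step? How far apart do the barriers of these levels lie?

We begin with the height. Unless something else is named, barriers are counted from the separated molecules and given in electronic energy, in the gas phase, at B3LYP-D3(BJ)/def2-SVP. For this saddle point the calculation finds a 3.6 kcal/mol barrier above the separated molecules, in electronic energy at B3LYP-D3(BJ)/def2-SVP in the gas phase. Next on the board we write a 4.4 kcal/mol barrier above the separated molecules, in electronic energy at M06-2X/6-31G(d)//B3LYP-D3(BJ)/def2-SVP in the gas phase. The third entry is a 5.9 kcal/mol barrier above the separated molecules, in electronic energy at M06-2X/6-311+G(d,p)//B3LYP-D3(BJ)/def2-SVP in the gas phase.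

Now the two ends of the step, the separate molecules on the left and the product on the right. Here we start with a -73.2 kcal/mol reaction energy between the separate, relaxed molecules of the two sides, in electronic energy at B3LYP-D3(BJ)/def2-SVP in the gas phase. Beside it we put a -83.2 kcal/mol reaction energy between the separate, relaxed molecules of the two sides, in electronic energy at M06-2X/6-31G(d)//B3LYP-D3(BJ)/def2-SVP in the gas phase. The last entry in this column is a -77.8 kcal/mol reaction energy between the separate, relaxed molecules of the two sides, in electronic energy at M06-2X/6-311+G(d,p)//B3LYP-D3(BJ)/def2-SVP in the gas phase.

We return to the barriers and set each single-point value against the one from the level of the geometries, taking the basis sets in the same order as above. From B3LYP-D3(BJ)/def2-SVP to M06-2X/6-31G(d)//B3LYP-D3(BJ)/def2-SVP the barrier, counted from the separated molecules, moves by 0.8 kcal/mol: the two values count as about the same; both barriers are in electronic energy in the gas phase. From B3LYP-D3(BJ)/def2-SVP to M06-2X/6-311+G(d,p)//B3LYP-D3(BJ)/def2-SVP the barrier, counted from the separated molecules, rises by 2.3 kcal/mol; both barriers are in electronic energy in the gas phase.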